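`Fc1ccc([C:1](CCn2ccnc2)=[O:4])c2ccccc12.[IrH+:6]<-1<-2<-3<-45(<-[NH2:5]CC[N:3]5S(C)(=O)=O)<-[c]5([c-]1([c]4(C)[c]3(C)[c]52C)C)C`

You asked what this iridium complex does to the ketone, and the answer begins with the groups next to Ir6: a carbon ring bearing methyl groups, the hydrogen H6, and the nitrogens N3 and N5. Here is the step: `Fc1ccc([C:1](CCn2ccnc2)=[O:4])c2ccccc12.[IrH+:6]<-1<-2<-3<-45(<-[NH2:5]CC[N:3]5S(C)(=O)=O)<-[c]5([c-]1([c]4(C)[c]3(C)[c]52C)C)C>>Fc1ccc([C@H:1](CCn2ccnc2)[OH:4])c2ccccc12.[Ir+:6]<-1<-2<-3<-45([N:3](S(=O)(C)=O)CC[NH:5]5)<-[c]5(C)[c]1([c-]4(C)[c]2(C)[c]35C)C`. Behind the energies and coordinates stands a neural network potential named OrbMol v2. At the start Ir6 holds pentamethylcyclopentadienyl and a mesylated ethylenediamine. An arrow shows a ligand atom that lends electrons to the metal, and arrows from neighbouring carbons stand for one side-on hold. The sulfonyl group sits on N3, the hydrogen H5 sits on N5, and an ethylene bridge joins these nitrogens. The charges drawn on the metal and on its ring cancel, and the complex is neutral. The other partner is a ketone: C1 carries O4 by a double bond, and it is also bonded to a fluoronaphthalene ring system and to an ethylene chain ending in an imidazole ring. In kind, the step is a transfer of two hydrogens, one from iridium and one from nitrogen, to a carbonyl group. Which bonds change in the drawing? As the drawing has it, C1-H6 and O4-H5 form while Ir6-H6 and N5-H5 break. The end drawing gives an alcohol with a marked configuration at C1, and Ir6 keeps its carbon ring and both nitrogens. Do the partners part during the step? The two drawn molecules form a single complex at the start and at the end. How do they lie against each other? In the arrangement computed, the aromatic ring on C1 faces the ring ligand of Ir6. How far along are the hydrogens at the transition state? At the transition state the hydride lies nearer to carbon than to the metal but still bridges both, and the proton is on the move. Now read the shape, starting with the bonds that break. At the outset Ir6-H6 is 1.61 Å, at the top 1.99 Å. N5-H5 goes from 1.02 Å at the outset to 1.13 Å at the top. Next come the bonds that form. At the top C1-H6 is 1.22 Å, at the finish 1.10 Å, and at the finish O4-H5 is 0.99 Å. No length is given for O4-H5 in the transition state, where the method is less certain. The angle Ir6-H6-C1 is 147° at the top. The carbonyl unit has its own readings. At the outset O4-C1 is 1.22 Å, at the top 1.33 Å, at the finish 1.42 Å. The two nitrogens on the metal finish the picture. Ir6-N5 runs from 2.16 Å at the outset to 2.10 Å at the top and to 1.99 Å at the finish. Ir6-N3 is 2.07 Å at the top, against 2.10 Å at the outset and 2.01 Å at the finish. Last, turn to the energies. OrbMol v2 was fitted to ωB97M-V/def2-TZVPD, and a small network taught at that level on similar steps corrected its electronic energies. Zero-point energy is not part of the electronic energies, while a hydrogen moves in this step. Counting starts at the first minimum, with gas-phase electronic energy. The step carries an activation barrier of 23.1 kcal/mol. The start is one located arrangement of the partners, in one conformer, which need not be the lowest. The second minimum sits 5.1 kcal/mol above the first. The same saddle point gives 18.0 kcal/mol for the reverse step. The other steps of the cycle were not computed.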